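`C1C[C:7](=[O+:3][O-:8])C1.CC(C)(C)[SH:6]`

You have three bonds to watch, C7-S6, O8-H6 and S6-H6, in this reaction as drawn: `C1C[C:7](=[O+:3][O-:8])C1.CC(C)(C)[SH:6]>>CC(C)(C)[S:6][C:7]1([O:3][OH:8])CCC1`. As drawn, from left to right, this step is an addition of the S-H bond of a single thiol molecule across a carbonyl oxide, computed in the gas phase. What do you have on the left? Two molecules. One is `[O-:8][O+:3]=[C:7]1CCC1`, the carbonyl oxide: C7 is a member of a four-membered carbon ring and carries a double bond to O3, which bears a formal plus charge, while the end oxygen O8 bears a formal minus charge. The other is `CC(C)(C)[SH:6]`, the thiol, in which S6 carries a tert-butyl group and the hydrogen H6. And on the right? One molecule, `CC(C)(C)[S:6][C:7]1([O:3][OH:8])CCC1`, drawn with formal charges on none of its atoms. Which bonds are new there? C7-S6 forms, joining the sulfur to the ring carbon, and O8-H6 forms at the end oxygen. Which bond is gone? S6-H6 breaks. What becomes of the double bond at C7? C7-O3 drops to a single bond. What do you find on C7 in the product? Look at the two new groups there: S6 links C7 to the tert-butyl group, and O3, O8 and H6 make up a hydroperoxy group. For both reaction energies the reactant side's energy is taken off the product side's: a difference between the separate, relaxed molecules of the two sides; a single level serves throughout, B3LYP-D3(BJ)/def2-SVP in the gas phase, for geometries and harmonic frequencies too; throughout this class two molecules become one; 298.15 K, every species an ideal gas at 1 atm; the entropy term means minus the temperature times the entropy of the product side less that of the reactant side, so lost entropy shows as a plus. This step's reaction energy is -47.2 kcal/mol in electronic energy and -29.4 kcal/mol in free energy: a correction of +17.8 kcal/mol. By itself the entropy term is +13.7 kcal/mol: of two molecules' translation and rotation only one molecule's is left in the product; the rest of the correction, +4.1 kcal/mol, is zero-point energy and thermal enthalpy. Over 30,148 computed steps of every class in which two molecules become one (up to 28 non-hydrogen atoms), +18.1 kcal/mol is the median correction, and from +16.0 kcal/mol to +19.8 kcal/mol lie four in five; where no class is known, the rule by the count of molecules serves: add 18.1 kcal/mol to the electronic reaction energy and keep a margin of 2.1 kcal/mol. That count is mostly of cycloadditions, though, and a whole class of any kind can lie outside its margin, often at about 15 kcal/mol. +17.8 kcal/mol is the median correction of 92 counted steps of this one class; four in five of them lie from +17.0 kcal/mol to +19.1 kcal/mol; the step told here stands inside that range. The class's rule gives a further step's reaction energy in free energy as its electronic reaction energy plus 17.8 kcal/mol, and its margin is 1.3 kcal/mol (how far that range reaches from its median: at least four in five of the counted steps stay within that margin); neither margin says how accurate a reaction energy is at this level: each measures the spread of the correction. Worked on this step, the rule by the count of molecules gives -29.1 kcal/mol; the calculation has -29.4 kcal/mol; the two lie 0.3 kcal/mol apart, inside the count's margin of 2.1 kcal/mol. The class's rule on this step: -47.2 kcal/mol plus 17.8 kcal/mol gives -29.4 kcal/mol, which is the computed value to the tenth; on this step the class's rule is the closer of the two.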